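What has to be known before any energy can mean something? Take the ring of atoms in which the bonds change, and read it from the reaction as drawn: `C1C[C:9](=[CH2:3])[C:6]1=[CH2:2].c1cc(C[CH:8]=[O:5])co1>>c1cc(C[C@H:8]2[CH2:2][C:6]3=[C:9](CC3)[CH2:3][O:5]2)co1`. At the saddle point the reacting atoms C2, C6, C9, C3, O5 and C8 form a ring of six atoms, and the shape is exo.

As drawn, from left to right, this step is a hetero-Diels-Alder reaction of a diene with a heterodienophile.

What must change for the drawn product to appear? C2-C8 is a new bond, and C3-O5 is a new bond. C6-C9 rises to a double bond. C2-C6 drops to a single bond, C9-C3 drops to a single bond, and C8-O5 drops to a single bond.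

Where do the structures come from? The saddle point and the minima on both sides were optimised at B3LYP-D3(BJ)/def2-SVP, and every other level named here is a single point on those geometries. Three questions stay open. How high is the barrier at each level? What is the reaction energy at each? How large is the shift against the geometry's own level?

Unless the sentence names something else, read every energy as electronic energy at B3LYP-D3(BJ)/def2-SVP in the gas phase and every barrier as measured from the separated molecules.

The geometry's own level comes first, and it yields a 19.6 kcal/mol barrier at B3LYP-D3(BJ)/def2-SVP in the gas phase, in electronic energy, above the separated molecules. For the step as a whole it yields a reaction energy of -22.6 kcal/mol at B3LYP-D3(BJ)/def2-SVP in the gas phase, in electronic energy, between the separate, relaxed molecules of the two sides.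

A sceptic now asks what a change of basis set alone does to these two numbers. This single point returns a 23.2 kcal/mol barrier at B3LYP-D3(BJ)/def2-TZVP//B3LYP-D3(BJ)/def2-SVP in the gas phase, in electronic energy, above the separated molecules. Beside that barrier stands a reaction energy of -15.9 kcal/mol at B3LYP-D3(BJ)/def2-TZVP//B3LYP-D3(BJ)/def2-SVP in the gas phase, in electronic energy, between the separate, relaxed molecules of the two sides. In electronic energy in the gas phase, the change from B3LYP-D3(BJ)/def2-SVP to B3LYP-D3(BJ)/def2-TZVP//B3LYP-D3(BJ)/def2-SVP raises the barrier, counted from the separated molecules, by 3.6 kcal/mol.

What happens when functional and basis set are both exchanged? The next single point returns a 23.2 kcal/mol barrier at M06-2X/6-311+G(d,p)//B3LYP-D3(BJ)/def2-SVP in the gas phase, in electronic energy, above the separated molecules. For the whole step it returns a reaction energy of -25.5 kcal/mol at M06-2X/6-311+G(d,p)//B3LYP-D3(BJ)/def2-SVP in the gas phase, in electronic energy, between the separate, relaxed molecules of the two sides. In electronic energy in the gas phase, the change from B3LYP-D3(BJ)/def2-SVP to M06-2X/6-311+G(d,p)//B3LYP-D3(BJ)/def2-SVP raises the barrier, counted from the separated molecules, by 3.6 kcal/mol.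

One level remains to be examined, with yet another functional and basis set. Its single point delivers a 24.9 kcal/mol barrier at ωB97M-V/def2-TZVP//B3LYP-D3(BJ)/def2-SVP in the gas phase, in electronic energy, above the separated molecules. The whole step comes out with a reaction energy of -24.0 kcal/mol at ωB97M-V/def2-TZVP//B3LYP-D3(BJ)/def2-SVP in the gas phase, in electronic energy, between the separate, relaxed molecules of the two sides. In electronic energy in the gas phase, the change from B3LYP-D3(BJ)/def2-SVP to ωB97M-V/def2-TZVP//B3LYP-D3(BJ)/def2-SVP raises the barrier, counted from the separated molecules, by 5.3 kcal/mol.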